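We start with what sits where on the board. In `C[C:9](=[O:6])[C:1](C(F)F)=[C:7]=[O:2]`, C1 carries a difluoromethyl group and is joined to C9 and C7. C9 carries a methyl group and is double-bonded to O6, and C7 is the ketene carbon, double-bonded to O2. In `CO[C:4]#[CH:8]`, C4 carries the methoxy group and is triple-bonded to C8, which bears the terminal hydrogen. The whole step, written out, is `C[C:9](=[O:6])[C:1](C(F)F)=[C:7]=[O:2].CO[C:4]#[CH:8]>>CO[c:4]1[o:6][c:9](C)[c:1](C(F)F)[c:7](=[O:2])[cH:8]1`. As drawn, from left to right, this step is a [4+2] cycloaddition of an alpha-oxoketene with an alkyne to a 4H-pyran-4-one. Two bonds form, O6-C4 and C7-C8. The drawn product `COc1cc(=O)c(C(F)F)c(C)o1` has a six-membered ring, and the methoxy, methyl and difluoromethyl groups all stay on it.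

What should we make of this from the drawing alone? One would expect the ketene carbon C7 to be strongly electrophilic. The difluoromethyl and acetyl groups should pull further electron density out of the ketene. The methoxy group should make the terminal carbon C8 nucleophilic, and C4 should be able to carry positive charge. The forecaster expected C8 to attack C7 first and the O6-C4 bond to close onto C4 afterwards. The forecaster reasoned that this ring closure would finish in a second phase, so the path should run in two stages. The forecaster argued that the strong match of the partners would call for little bond formation before commitment, so the transition state should be early. The forecaster judged both partners very reactive, and it expected the fluorine atoms to add to that when it sized the barrier.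

Now we walk the path, and first we fix what we count on it: unless something else is named, an energy here is an electronic energy at B3LYP-D3(BJ)/def2-SVP in the gas phase, and a barrier is counted from the complex of the two partners. The bond orders are of Wiberg's kind, in the IAO basis.

Where on the path does the transition state lie? The transition state lies at 15% of the stretch of the path in which the bonds change. We look at O6-C4 and C7-C8 there: 15% into the stretch of the path in which the bonds change, the electronic energy at B3LYP-D3(BJ)/def2-SVP in the gas phase stands at 9.5 kcal/mol above the complex of the two partners; O6-C4 is 2.67 Å long (bond order 0.02), C7-C8 is 2.19 Å long (0.26).

For the climb to this saddle point, the calculation offers a barrier in electronic energy above the complex of the two partners at ωB97M-V/def2-TZVP//B3LYP-D3(BJ)/def2-SVP in the gas phase that comes to 13.3 kcal/mol. Beside it we write a barrier in electronic energy above the complex of the two partners at B3LYP-D3(BJ)/def2-SVP in the gas phase that comes to 9.5 kcal/mol. The blind forecast of 12.0 kcal/mol for the barrier in electronic energy above the complex of the two partners at B3LYP-D3(BJ)/def2-SVP in the gas phase was 2.5 kcal/mol too high.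

How far have the bond changes come at this saddle point? The blind forecast that the transition state would be early holds: judged by how far the bond changes have come at the transition state, 12% on average (under 40% early, over 60% late), the transition state is early; the per cent of the stretch says where it lies on the way, which is another measure.

Do C7-C8 and O6-C4 change together or one after the other? The blind forecast that C7-C8 would change before O6-C4 along the path holds: along the path C7-C8 changes before O6-C4.

As for the shape of the whole path, the forecast that the path would run in two stages does not hold: the path has a single stage.

Then we read O6-C4 and C7-C8 once more: 51% into the stretch of the path in which the bonds change, the electronic energy at B3LYP-D3(BJ)/def2-SVP in the gas phase stands at 0.4 kcal/mol below the complex of the two partners; O6-C4 is 2.34 Å long (bond order 0.19), C7-C8 is 1.58 Å long (0.83).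

The point at 51% of that stretch is not the path's end: its energy stands 70.3 kcal/mol above the minimum at the product end of the path. Between the two ends of the path, the calculation arrives at a -70.7 kcal/mol reaction energy in electronic energy between the minima at the two ends of the path at B3LYP-D3(BJ)/def2-SVP in the gas phase.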